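`Br/[CH:4]=[CH:7]/[CH:6]=[CH2:9].Fc1ccc(C[CH:2]=[O:5])cc1`

The bromine sits on C4, at one end of the four-carbon chain, and C9 at the other end is a bare methylene end. The aldehyde carbon C2 carries one hydrogen and a methylene link to a benzene ring with fluorine on it, and O5 is the aldehyde oxygen. Drawn with labels, the step is `Br/[CH:4]=[CH:7]/[CH:6]=[CH2:9].Fc1ccc(C[CH:2]=[O:5])cc1>>Fc1ccc(C[C@@H:2]2[C@H:4](Br)[CH:7]=[CH:6][CH2:9][O:5]2)cc1`. As drawn, from left to right, this step is a hetero-Diels-Alder reaction of a diene with a heterodienophile. C4-C2 and C9-O5 form, and the product `Fc1ccc(C[C@H:2]2[O:5][CH2:9][CH:6]=[CH:7][C@H:4]2Br)cc1` holds a ring of six atoms. C2-O5 drops to a single bond. C4-C7 and C6-C9 each drop to a single bond, and C7-C6 rises to a double bond.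

The forecaster reasoned that a plain aldehyde with no activating group and no Lewis acid would pair poorly with the diene. It expected the bromine on C4 to get in the way of C2 on approach. The forecaster judged that the diene would also need to take up its cisoid shape. It expected a barrier typical of an uncatalysed thermal reaction of this class. The forecaster reasoned that turning two pi bonds into two sigma bonds should release energy. It expected less release than in an all-carbon ring closure because it thought the carbon-oxygen pi bond strong and the bromine beside the ether carbon costly.

Now for the calculation. The level is ωB97M-V/def2-TZVP//B3LYP-D3(BJ)/def2-SVP in the gas phase, the energies are given in electronic energy and a barrier is counted from the separated molecules, unless something else is named. The endo transition state, with six reacting atoms in its ring, comes out with a barrier that comes to 23.2 kcal/mol above the separated molecules, in electronic energy at ωB97M-V/def2-TZVP//B3LYP-D3(BJ)/def2-SVP in the gas phase. On the height of this climb, the blind forecast of 29.0 kcal/mol for the barrier in electronic energy above the separated molecules at ωB97M-V/def2-TZVP//B3LYP-D3(BJ)/def2-SVP in the gas phase proved 5.8 kcal/mol too high.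

A chemist reading this will next ask how much the number depends on the method. On the geometries optimised at B3LYP-D3(BJ)/def2-SVP, the saddle point's and those of the minima on both sides, the barrier in electronic energy above the separated molecules in the gas phase comes to 16.1 kcal/mol at B3LYP-D3(BJ)/def2-SVP, 14.8 kcal/mol at PBE0-D3(BJ)/def2-SVP, 20.2 kcal/mol at ωB97X-D/def2-SVP and 23.2 kcal/mol at ωB97M-V/def2-TZVP. Going one way, in electronic energy in the gas phase, the change from B3LYP-D3(BJ)/def2-SVP to PBE0-D3(BJ)/def2-SVP//B3LYP-D3(BJ)/def2-SVP lowers the barrier, counted from the separated molecules, by 1.3 kcal/mol. Going the other way, in electronic energy in the gas phase, the change from B3LYP-D3(BJ)/def2-SVP to ωB97X-D/def2-SVP//B3LYP-D3(BJ)/def2-SVP raises the barrier, counted from the separated molecules, by 4.1 kcal/mol.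

Where does the step lead once the ring has closed? The path ends with a -19.5 kcal/mol reaction energy between the minima at the two ends of the path, in electronic energy at ωB97M-V/def2-TZVP//B3LYP-D3(BJ)/def2-SVP in the gas phase. The same path also shows a -18.1 kcal/mol reaction energy between the minima at the two ends of the path, in electronic energy at B3LYP-D3(BJ)/def2-SVP in the gas phase. The free molecules give a -30.3 kcal/mol reaction energy between the separate, relaxed molecules of the two sides, in electronic energy at ωB97M-V/def2-TZVP//B3LYP-D3(BJ)/def2-SVP in the gas phase. As to the energy released overall, the blind forecast of -20.0 kcal/mol for the reaction energy in electronic energy between the separate, relaxed molecules of the two sides at ωB97M-V/def2-TZVP//B3LYP-D3(BJ)/def2-SVP in the gas phase proved 10.3 kcal/mol too high.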